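On seeing the two structures, the forecaster thought of a four-centre exchange. The drawn reaction is `C[C:8](C)=[CH:9]O.[H]/N=[CH:1]/[NH2:3]>>[H]/N=[CH:1]/[CH:9](O)[C:8](C)(C)[NH2:3]`. Reading it off: the bond N3-C1 breaks, C9-C1 forms, and C8-N3 forms, so the alkene carbons end up between the carbon and the nitrogen that were joined at the start. C9 carries the hydroxyl group, C8 carries two methyl groups, and C1 is the carbon of the imine unit. The reacting atoms C1, N3, C8 and C9 make up a ring of four atoms at the transition state.

The forecaster reasoned that a cyclic arrangement of this size would have poor orbital overlap and should therefore be costly. It reasoned further that no metal and no separation of charge would be at hand to soften the cost. The forecaster argued that the bond to be broken should be stabilised by its conjugation with the imine, and that this would add to the price. The need to pyramidalise the carbon with the two methyl groups was expected to add again. From these points the forecaster concluded that the barrier should be high.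

On the two new bonds, the forecaster mistakenly reasoned that the hydroxyl group should make C9 the nucleophilic end of the double bond, when in this enol that end is C8, and on that premise it expected that C9 would reach toward an electrophilic C1 at the outset. The forecaster judged C8 to be a poor electrophile, so it expected the bond to nitrogen to be the longer of the two at the saddle point. As for the place of the saddle point, the forecaster thought that the loss of conjugation in both molecules would be roughly balanced by two strong new single bonds. It expected, for that reason, a saddle point near the middle of the path.

Now to the calculation, beginning with names: partner A is `[H]/N=[CH:1]/[NH2:3]`, which bears C1 and N3, and partner B is `C[C:8](C)=[CH:9]O`, which bears C8 and C9. Geometry comes before energy. The optimised saddle point has C9-C1 measuring 1.73 Å at the transition state, against C9-C1 measuring 1.51 Å at the product end of the path. On this carbon-carbon contact, the blind forecast of 2.05 Å for C9-C1 at the transition state came out 0.32 Å too long. The second new bond appears with C8-N3 measuring 2.07 Å, and C8-N3 measuring 1.47 Å at the product end of the path is where it ends. The blind forecast of 2.25 Å for C8-N3 at the transition state came out 0.18 Å too long. The bond that is given up shows N3-C1 measuring 1.35 Å at the reactant end of the path and N3-C1 measuring 1.50 Å at the transition state.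

How far each bond has come can also be put in terms of bond order; the charges are IAO charges and the bond orders are of Wiberg's kind, in the IAO basis. By that count, C9-C1 has covered 68% of the way to its product bond order at the transition state, and C8-N3 has covered 37% of the way to its product bond order. For the breaking bond, N3-C1 has covered 29% of the way to its product bond order. The alkene bond itself carries a bond order of 1.11 for C8-C9. In the calculation, at the transition state, C9-C1 is further along than C8-N3, and along the path N3-C1 lags behind C8-N3. The unevenness of the three changes is expressed by a synchronicity of 0.74 at the transition state, while along the path the bonds change in one stage. Averaging gives the place of the saddle point: on average the three forming and breaking bonds stand at 45% of their change in bond order at the transition state. Regarding that place, the blind forecast that the transition state would be central holds: this is a central transition state.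

Charge moves between the molecules as well: partner B has given up 0.17 e of charge at the transition state. The frontier orbitals can be set beside this, where the gap from the HOMO of partner B to the LUMO of partner A at B3LYP-D3(BJ)/def2-SVP, 6.7 eV, is smaller than the gap from the HOMO of partner A to the LUMO of partner B at B3LYP-D3(BJ)/def2-SVP, 7.6 eV.

The energies remain, and a convention is needed for them: what follows is electronic energy at B3LYP-D3(BJ)/def2-SVP in the gas phase wherever nothing else is named, with each barrier counted from the separated molecules. Two single-point levels on the same geometries were applied. One of them yields a 51.7 kcal/mol barrier in electronic energy above the separated molecules at M06-2X/def2-TZVP//B3LYP-D3(BJ)/def2-SVP in the gas phase. The other yields a 50.1 kcal/mol barrier in electronic energy above the separated molecules at ωB97M-V/def2-TZVP//B3LYP-D3(BJ)/def2-SVP in the gas phase. Where the cost arises can be asked by splitting the barrier into what each molecule pays to reach its shape at the saddle point and what the two then recover from one another. In that analysis, the 34.0 kcal/mol of electronic energy to distort partner A, the 24.9 kcal/mol of electronic energy to distort partner B and the electronic interaction energy of -14.2 kcal/mol between them add up to the barrier of 44.7 kcal/mol in electronic energy above the separated molecules at B3LYP-D3(BJ)/def2-SVP in the gas phase. As to the height of the barrier, the blind forecast of 48.0 kcal/mol for the barrier in electronic energy above the separated molecules at B3LYP-D3(BJ)/def2-SVP in the gas phase came out 3.3 kcal/mol too high.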